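In `CC(=O)O[C:3]1=[CH:1][C:7](=O)[C@@H:5]1Cl>>CC(=O)O/[C:3]([CH:1]=[C:7]=O)=[CH:5]\Cl` one bond has to be broken, C7-C5, and no new bond joins atoms that were apart. As drawn, from left to right, this step is an electrocyclic ring opening of a cyclobutenone to a vinylketene. The reactant is a four-membered carbocycle of C3, C1, C7 and C5, with a double bond between C3 and C1. C7 is the ketone carbon of this ring and carries the carbonyl oxygen. C3 bears the acetoxy group through its ester oxygen, C1 bears one hydrogen, and C5, the stereocentre of the reactant, bears one hydrogen and one chlorine. With C7-C5 broken, the ring is gone and the product is an open chain. C1-C3 drops to a single bond. C3-C5 rises to a double bond, and this alkene carries the chlorine at C5 and the acetoxy group at C3. C7-C1 rises to a double bond, and C7 then has double bonds to both C1 and its oxygen, which makes up the ketene unit of the product. The structures are the gas-phase ones throughout, and a solvent model is laid on them in single-point calculations; each barrier stands above the reactant at its lowest located minimum; barriers are told in electronic energy, at B3LYP-D3(BJ)/def2-SVP. For this step a barrier of 21.3 kcal/mol in the gas phase stands beside one of 23.5 kcal/mol in a conductor-like polarizable continuum model of acetonitrile, a shift of +2.2 kcal/mol with the change of medium. Taking the 919 counted steps of the class together, this change of medium moves the barrier by +1.4 kcal/mol in the median; +0.4 kcal/mol to +2.1 kcal/mol covers eight of ten steps; this step, itself counted, lies above that span. When a further step of the class is taken up, the class's rule gives that step's barrier in the conductor-like model of acetonitrile as the one in the gas phase plus 1.4 kcal/mol, in most cases within 1.0 kcal/mol, the farthest that the span runs from its median; the margin tells how well the one medium's barrier can stand in for the other's, nothing on the continuum model's accuracy; the margin of this class is larger than half of its median shift (1.0 kcal/mol against 1.4 kcal/mol): in eight of ten counted steps the barrier shifts the same way, by +0.4 kcal/mol at one end and +2.1 kcal/mol at the other. With this step's own numbers the rule reads 21.3 kcal/mol plus 1.4 kcal/mol, or 22.7 kcal/mol, while the conductor-like model of acetonitrile gives 23.5 kcal/mol, a distance of 0.8 kcal/mol, inside the margin; the barrier in the gas phase, left as it is, lies 2.2 kcal/mol from the value computed in the conductor-like model of acetonitrile; the margin goes by the span's longer side, so a step past the end that lies nearer the median may still be inside it.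

How often such an estimate holds was counted on some computed cases of the class; for further cases it may hold less often.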